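`C[C:1](C)=[O+:4][O-:7].O=[N+]([O-])c1ccc(C[NH2:5])cc1`

C1-N5 and O7-H5 have to be made and N5-H5 has to be broken in this reaction: `C[C:1](C)=[O+:4][O-:7].O=[N+]([O-])c1ccc(C[NH2:5])cc1>>C[C:1](C)([O:4][OH:7])[NH:5]Cc1ccc([N+](=O)[O-])cc1`.

As drawn, from left to right, this step is an addition of an N-H bond across a carbonyl oxide.

What is the carbonyl oxide here? It is `C[C:1](C)=[O+:4][O-:7]`. C1 carries two methyl groups and a double bond to O4. O4 bears a formal positive charge and is joined to O7, the terminal oxygen, which bears a formal negative charge.

What molecule brings the N-H bond? It is `O=[N+]([O-])c1ccc(C[NH2:5])cc1`, an amine. N5 carries two hydrogens, H5 among them, and a methylene carbon. That methylene carbon stands on a benzene ring, and a nitro group sits para to it on the same ring.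

What do the two molecules become? They become one molecule, `C[C:1](C)([O:4][OH:7])[NH:5]Cc1ccc([N+](=O)[O-])cc1`. Neither O4 nor O7 bears a formal charge in it.

What surrounds C1 on the product side? C1 is bonded to four atoms: the two methyl carbons, O4 and N5. C1-O4 drops to a single bond.

What surrounds N5 on the product side? N5 is bonded to C1, to the methylene carbon and to one remaining hydrogen, and it bears no formal charge.

Where does H5 end up? H5 passes from N5 to O7. The chain from C1 runs through O4 to O7 and ends in H5, a hydroperoxide group on C1.

A reaction energy is the difference between the separate, relaxed molecules of the two sides; the geometries come from B3LYP-D3(BJ)/def2-SVP and stay the same at both levels; the energies are electronic, in the gas phase.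

The reaction energy of this step is -42.9 kcal/mol at B3LYP-D3(BJ)/def2-SVP, -36.1 kcal/mol at B3LYP-D3(BJ)/def2-TZVP: the reaction energy shifts by +6.8 kcal/mol.

Within the class, over 41 counted steps, the same change of level shifts the reaction energy by +8.1 kcal/mol in the median, by +7.1 kcal/mol to +9.2 kcal/mol in eight of ten; this step, one of those counted, lies under that span.

With a further step of this class in hand, add 8.1 kcal/mol to its reaction energy at B3LYP-D3(BJ)/def2-SVP to estimate the one at B3LYP-D3(BJ)/def2-TZVP, usually to within 1.1 kcal/mol, that span's farthest reach from its median; such a margin covers the move from one level to the other and says nothing of the error left at the second.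

Worked on this step, -42.9 kcal/mol plus 8.1 kcal/mol makes -34.8 kcal/mol; the value computed at B3LYP-D3(BJ)/def2-TZVP is -36.1 kcal/mol; the difference, 1.3 kcal/mol, is outside the margin; if the 8.1 kcal/mol is left out, the gap comes to 6.8 kcal/mol.

How often such an estimate holds was counted on some computed cases of the class; for further cases it may hold less often.

For steps of this kind the more reliable ωB97M-V/def2-TZVP puts the reaction energy about 8 kcal/mol lower than B3LYP-D3(BJ)/def2-TZVP does, which would make it about -44 kcal/mol for this step.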